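`COC[C:6]1=[CH:1][C@@H:7]([Si:9](C)(C)C)[CH:2]=[CH:5]1`

Study notes, read straight off the drawing. The trimethylsilyl group sits on C7, the one saturated ring carbon, and C7 also carries a hydrogen. Its ring neighbours are C1 and C2, both ring CH carbons in double bonds: C1 to C6 and C2 to C5. The methoxymethyl group sits on C6, and C5 and C1 are the ring carbons next to it.

The reaction as drawn: `COC[C:6]1=[CH:1][C@@H:7]([Si:9](C)(C)C)[CH:2]=[CH:5]1>>COC[C:6]1=[CH:5][C@H:2]([Si:9](C)(C)C)[CH:7]=[CH:1]1`

The step drawn here, read from left to right, is a [1,5]-sigmatropic shift of a silyl group around a cyclopentadiene ring.

In the drawing Si9-C7 breaks and Si9-C2 forms. C7-C1 rises to a double bond, C5-C6 rises to a double bond, C2-C5 drops to a single bond, and C6-C1 drops to a single bond.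

From the structures alone, here is the line of thought to test. The forecaster reasoned that silicon would migrate easily, because its long polarizable bonds to carbon and its empty low-lying orbitals would let it bridge two carbons at once. The forecaster judged the barrier from that ease of migration. The forecaster argued that the two isomers would be close in energy, since each silicon-bearing carbon would stand one ring carbon away from C6. With the two ends so alike, the transition state should lie midway. The silicon should bridge C7 and C2 almost evenly there. Si9-C7 should break in concert with the forming of Si9-C2, and neither should run clearly ahead of the other. The path should be one smooth ascent and descent, and it should hide no intermediate or shoulder.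

Now the path. The level is B3LYP-D3(BJ)/def2-SVP in the gas phase and the energies are given in electronic energy, unless something else is named; a barrier is counted from the minimum at the reactant end of the path. The bond orders are of Wiberg's kind, in the IAO basis and the charges are IAO charges.

The bonds to look at are Si9-C2 and Si9-C7: 2% into the stretch of the path in which the bonds change, the electronic energy at B3LYP-D3(BJ)/def2-SVP in the gas phase stands at 4.7 kcal/mol above the minimum at the reactant end of the path; Si9-C2 is 2.63 Å long (bond order 0.06), Si9-C7 is 1.97 Å long (0.70).

Where does the transition state lie?

The transition state comes at 50% of the stretch of the path in which the bonds change. The blind forecast that the transition state would be central holds: judged by how far the bond changes have come, the transition state is central.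

How high is that saddle point? The calculation gives a barrier of 14.9 kcal/mol in electronic energy above the minimum at the reactant end of the path at B3LYP-D3(BJ)/def2-SVP in the gas phase. Beside it stands a barrier of 13.6 kcal/mol in electronic energy above the minimum at the reactant end of the path at ωB97M-V/def2-TZVP//B3LYP-D3(BJ)/def2-SVP in the gas phase. The blind forecast of 14.0 kcal/mol for the barrier in electronic energy above the minimum at the reactant end of the path at B3LYP-D3(BJ)/def2-SVP in the gas phase was 0.9 kcal/mol too low, which counts as a hit.

Do Si9-C7 and Si9-C2 change together or one after the other?

Si9-C7 is half changed at 50% of the stretch of the path in which the bonds change, and Si9-C2 is half changed at 51% of that stretch. Si9-C7 and Si9-C2 are about equally far along at the transition state. As for the sequence, the blind forecast that the two bonds would change together along the path holds: along the path Si9-C7 and Si9-C2 change together.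

Now the profile as a whole: the forecast that the path would run in one stage holds: the path has a single stage.

On the descent the bonds to look at are again Si9-C2 and Si9-C7: 99% into the stretch of the path in which the bonds change, the electronic energy at B3LYP-D3(BJ)/def2-SVP in the gas phase stands at 4.6 kcal/mol above the minimum at the reactant end of the path; Si9-C2 is 1.97 Å long (bond order 0.71), Si9-C7 is 2.63 Å long (0.06).

The point at 99% of that stretch is not the path's end: its energy stands 5.2 kcal/mol above the minimum at the product end of the path. The calculation finds a reaction energy of -0.6 kcal/mol in electronic energy between the minima at the two ends of the path at B3LYP-D3(BJ)/def2-SVP in the gas phase.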